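What happens, bond by bond, in `CC(C)[N:1]=[N+:8]=[N-:2].N#C[C:7](C#N)=[CH2:4]>>CC(C)[N:1]1[N:8]=[N:2][C:7](C#N)(C#N)[CH2:4]1`, and how far can the structures alone take us?

Let us start with the first thought of a forecaster who saw only these structures: the two cyano groups on one carbon should make the alkene strongly electron-poor. Before we follow that thought, let us get the players straight.

The step drawn here, read from left to right, is a 1,3-dipolar cycloaddition of an azide to an alkene.

Partner A is `CC(C)[N:1]=[N+:8]=[N-:2]`, which bears N1, N2 and N8, and partner B is `[CH2:4]=[C:7](C#N)C#N`, which bears C4 and C7.

In the drawing, N1 carries the isopropyl group, N2 is the terminal nitrogen and N8 sits between them. C4 is the methylene end of partner B, and C7 carries both cyano groups. Two bonds form, N1-C4 and N2-C7, and they close a ring of five atoms. C4-C7 drops to a single bond, and so does N1-N8.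

Now back to the forecaster. The forecaster reasoned that the filled orbital of the azide would donate into the empty orbital of the alkene. The largest lobe of that empty orbital was thought to lie on C4, with only a small share on C7. The forecaster concluded that N1-C4 should be well on its way at the transition state and that N2-C7 should stay long, barely begun. The isopropyl group on N1 was thought to bump against the approaching alkene, and that should raise the barrier somewhat. The forecaster judged the height of the barrier from that penalty and from the electronic activation of the alkene. The forming bonds should be stretched beyond their final lengths, and the azide should be only modestly bent. That should put the geometry before the midpoint. The forecaster concluded that one advanced bond should still make the transition state central.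

With those expectations laid out, we can turn to the calculation and take one question at a time. The path has a single stage.

Let us look at the geometry of the saddle point, where the optimised structure has N1-C4 at 1.90 Å at the transition state, to be set beside N1-C4 at 1.46 Å at the product end of the path. The blind forecast of 2.05 Å for N1-C4 at the transition state was 0.15 Å too long, which counts as a hit.

At the other new contact the calculation has N2-C7 at 2.47 Å, to be set beside N2-C7 at 1.54 Å at the product end of the path. The blind forecast of 2.50 Å for N2-C7 at the transition state was 0.03 Å too long, which counts as a hit.

Next comes the question of how far each bond has travelled, and for that we need a measure beyond distance. By bond order is meant the Wiberg bond order in the IAO basis, by charge the IAO charge, at B3LYP-D3(BJ)/def2-SVP. The two forming bonds stand at a bond order of 0.48 for N1-C4 at the transition state and a bond order of 0.21 for N2-C7. Within the partners, the saddle point has a bond order of 1.39 for N1-N8, a bond order of 1.37 for C4-C7 and a bond order of 2.23 for N8-N2. N1-C4 has covered 49% of the way to its product bond order, and N2-C7 has covered 22% of the way to its product bond order. On average the two forming bonds stand at 36% of their change in bond order. The calculation assigns a synchronicity of 0.63 at the transition state. The blind forecast that the transition state would be central does not hold: the transition state is early.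

The charges are worth a glance too, atom by atom. On the azide side, the calculation pairs a charge of -0.30 e on N1 at the reactant end of the path with a charge of -0.16 e on N1 at the transition state. On the alkene side, it pairs a charge of -0.06 e on C7 at the reactant end of the path with a charge of -0.14 e on C7 at the transition state.

That leaves the energies, so we need to fix how they are counted. What follows is electronic energy at ωB97M-V/def2-TZVP on geometries from B3LYP-D3(BJ)/def2-SVP in the gas phase, with each barrier counted from the complex of the two partners, wherever nothing else is named. In the calculation, each partner pays a price for its shape at the saddle point: the electronic distortion energy of partner A at B3LYP-D3(BJ)/def2-SVP in the gas phase, 14.5 kcal/mol, is larger than that of partner B, 8.9 kcal/mol. Against that price stands an electronic interaction energy of -16.2 kcal/mol between the two distorted partners at the transition state at B3LYP-D3(BJ)/def2-SVP in the gas phase. Over the whole step the calculation arrives at a -17.9 kcal/mol reaction energy at ωB97M-V/def2-TZVP//B3LYP-D3(BJ)/def2-SVP in the gas phase, in electronic energy, between the minima at the two ends of the path.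

And how high is the pass itself? The barrier in electronic energy above the complex of the two partners in the gas phase, always with the saddle point and the minima on both sides as optimised at B3LYP-D3(BJ)/def2-SVP, comes to 13.4 kcal/mol at B3LYP-D3(BJ)/def2-SVP, 14.5 kcal/mol at B3LYP/6-31G(d), 15.9 kcal/mol at B3LYP-D3(BJ)/def2-TZVP, 11.2 kcal/mol at PBE0-D3(BJ)/def2-SVP and 16.2 kcal/mol at ωB97M-V/def2-TZVP. The blind forecast of 15.0 kcal/mol for the barrier in electronic energy above the complex of the two partners at ωB97M-V/def2-TZVP//B3LYP-D3(BJ)/def2-SVP in the gas phase was 1.2 kcal/mol too low, which counts as a hit.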